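Student: In `COC[CH2:7][C:5][O:8]C>>COC/[CH:7]=[CH:5]\[O:8]C`, which bonds have to be made and which broken, and what stands on each side?

Tutor: The bond to be made is H7-C5, and the bond to be broken is H7-C7. As drawn, from left to right, this step is a 1,2-shift of hydrogen in a singlet carbene. On the left stands `C[O:8][C:5][CH2:7]COC`, whose carbene carbon C5 has just two bonded partners, C7 and O8. O8 carries a methyl group, which makes the substituent on C5 a methoxy group. C7 holds H7, one further hydrogen and a methoxymethyl group. On the right stands `C[O:8]/[CH:5]=[CH:7]\COC`, an enol ether. C7-C5 rises to a double bond. C5 now bears the former H7 and the methoxy group, and C7 bears one hydrogen and the methoxymethyl group. The drawing places the methoxy and methoxymethyl groups cis across that double bond.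

Reaction energies are differences between the reactant and the product, each at its lowest located minimum; only the level of the energy changes: the geometries are those of B3LYP-D3(BJ)/def2-SVP; the comparison is of electronic energies in the gas phase. For this step the calculation gives a reaction energy of -41.9 kcal/mol at B3LYP-D3(BJ)/def2-SVP and of -41.1 kcal/mol at B3LYP-D3(BJ)/def2-TZVP, a shift of +0.8 kcal/mol. Among the 117 steps counted for this class, the shift has a median of +1.5 kcal/mol, eight of ten from +0.7 kcal/mol to +2.2 kcal/mol; this step is among those counted and lies inside that span. For a further step in this class, its reaction energy at B3LYP-D3(BJ)/def2-SVP plus 1.5 kcal/mol stands for the one at B3LYP-D3(BJ)/def2-TZVP, usually to within 0.8 kcal/mol (how far the span above reaches from its median); it is the shift's spread that the margin measures: how near either level comes to the true value is another matter. This step by the rule: -41.9 kcal/mol plus 1.5 kcal/mol comes to -40.4 kcal/mol; at B3LYP-D3(BJ)/def2-TZVP the calculation gives -41.1 kcal/mol; the difference, 0.7 kcal/mol, is inside the margin.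

How often such an estimate holds was counted on some computed cases of the class; for further cases it may hold less often.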